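`N[c:5]1[cH:3][c:8](=O)[nH][nH:4]1`

The bonds change in a ring of four atoms at the saddle point: N4, C5, C3 and C8. That ring is cut out of the five-membered ring of the starting material `N[c:5]1[cH:3][c:8](=O)[nH][nH:4]1`. There C5 carries the amino group and is joined to both N4 and C3. C3 carries a hydrogen and is joined to the carbonyl carbon C8. The fifth ring atom, a nitrogen with its own hydrogen, links C8 back to N4.

Reading the products off the drawing tells what has to happen. N4-C5 breaks and C8-C3 breaks, so C5 and C3 leave as a two-carbon fragment that keeps the amino group. In that fragment C5-C3 is drawn as a triple bond, giving `C#CN`. N4-C8 forms across the old ring. With the nitrogen that already joins these two atoms, a three-membered ring closes around the carbonyl group, giving `O=C1NN1`. The whole step is `N[c:5]1[cH:3][c:8](=O)[nH][nH:4]1>>N[C:5]#[CH:3].O=[C:8]1N[NH:4]1`.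

A chemist who reads a barrier for such a step wants to know what the number rests on. The saddle point and the minima on both sides were optimised once, and every other level is a single point on those same structures. A word on conventions comes before any energy: what follows is electronic energy at B3LYP-D3(BJ)/def2-SVP in the gas phase wherever nothing else is named, with each barrier counted from the minimum at the reactant end of the path.

How high is the climb to the four-atom ring, and where does the path end in energy? The calculation gives a barrier in electronic energy above the minimum at the reactant end of the path at B3LYP-D3(BJ)/def2-SVP in the gas phase that comes to 116.4 kcal/mol. For the two fragments at the product end it gives a reaction energy of 89.4 kcal/mol in electronic energy between the minima at the two ends of the path at B3LYP-D3(BJ)/def2-SVP in the gas phase.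

How much does the number move when the level changes? Start with the nearest name in the set. The calculation gives a barrier in electronic energy above the minimum at the reactant end of the path at B3LYP/def2-SVP//B3LYP-D3(BJ)/def2-SVP in the gas phase that comes to 116.0 kcal/mol. Set against the starting value, in electronic energy in the gas phase, the change from B3LYP-D3(BJ)/def2-SVP to B3LYP/def2-SVP//B3LYP-D3(BJ)/def2-SVP moves the barrier, counted from the minimum at the reactant end of the path, by 0.5 kcal/mol, which counts as about the same. The end of the path comes out with a reaction energy of 87.8 kcal/mol in electronic energy between the minima at the two ends of the path at B3LYP/def2-SVP//B3LYP-D3(BJ)/def2-SVP in the gas phase.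

Next come the two levels that carry another name altogether. One of them gives a barrier in electronic energy above the minimum at the reactant end of the path at M06-2X/def2-TZVP//B3LYP-D3(BJ)/def2-SVP in the gas phase that comes to 114.5 kcal/mol. By the calculation, in electronic energy in the gas phase, the change from B3LYP-D3(BJ)/def2-SVP to M06-2X/def2-TZVP//B3LYP-D3(BJ)/def2-SVP lowers the barrier, counted from the minimum at the reactant end of the path, by 2.0 kcal/mol. The same level gives a reaction energy of 83.9 kcal/mol in electronic energy between the minima at the two ends of the path at M06-2X/def2-TZVP//B3LYP-D3(BJ)/def2-SVP in the gas phase.

What does the remaining level give? The calculation puts the end of the path at a reaction energy of 86.2 kcal/mol in electronic energy between the minima at the two ends of the path at ωB97M-V/def2-TZVP//B3LYP-D3(BJ)/def2-SVP in the gas phase. For the climb it gives a barrier in electronic energy above the minimum at the reactant end of the path at ωB97M-V/def2-TZVP//B3LYP-D3(BJ)/def2-SVP in the gas phase that comes to 114.9 kcal/mol. Against the level of the geometry, in electronic energy in the gas phase, the change from B3LYP-D3(BJ)/def2-SVP to ωB97M-V/def2-TZVP//B3LYP-D3(BJ)/def2-SVP lowers the barrier, counted from the minimum at the reactant end of the path, by 1.5 kcal/mol.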